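Notes to self on this sulfone ring. The drawing: `C[C:1]1=[CH:9][CH2:6][S:7](=O)(=O)[CH2:2][CH:5]=[C:4]1c1ccoc1>>C/[C:1]([CH:9]=[CH2:6])=[C:4](\c1ccoc1)[CH:5]=[CH2:2].O=[S:7]=O`. The ring has seven atoms. S7 carries two oxygens and sits between two methylene carbons, C2 and C6. C2 is joined to C5, and C5 is double-bonded to C4, which carries the furyl group. C6 is joined to C9, and C9 is double-bonded to C1, which carries a methyl group. C1 and C4 are joined by a single bond. Two bonds break: C6-S7 and C2-S7. C6-C9, C1-C4 and C5-C2 rise to double bonds, and C9-C1 and C4-C5 drop to single bonds.

The step drawn here, read from left to right, is a cheletropic loss of sulfur dioxide from a 2,7-dihydrothiepine 1,1-dioxide to a hexa-1,3,5-triene whose middle double bond is cis along the chain. In the triene that forms, the chain runs cis through the middle double bond, so the two other groups on that bond, one of them a methyl group, stand cis to each other; whether the bond is labelled E or Z depends only on the priority ranks of its groups.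

Now the forecast from the structures alone. The forecaster reasoned that sulfur dioxide would leave as a stable closed-shell fragment. The forecaster inferred its figure for the barrier from the conjugation that should grow along the forming triene and from carbon-sulfur bonds pictured as long and polarized. The forecaster reasoned that the furyl group on C4 would delocalize electron density or radical character as C2-S7 lengthens, and that the methyl group on C1 would do less for the other side. C2-S7 should then stretch ahead of C6-S7. The forecaster pictured a single transition state and no discrete intermediate. That transition state should be central, since bond breaking and the shift of the double bonds were expected to happen at once.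

Now the path. Ground rules for these notes: energies are given in electronic energy at B3LYP-D3(BJ)/def2-SVP in the gas phase, unless something else is named, and a barrier is counted from the minimum at the reactant end of the path. Also, charges are IAO charges and bond orders are Wiberg bond orders in the IAO basis.

C6-S7 and C2-S7 are the bonds to watch: 3% into the stretch of the path in which the bonds change, the electronic energy at B3LYP-D3(BJ)/def2-SVP in the gas phase stands at 7.3 kcal/mol above the minimum at the reactant end of the path; C6-S7 is 1.85 Å long (bond order 0.71), C2-S7 is 1.95 Å long (0.65).

Where does the transition state lie? The transition state lies at 51% of the stretch of the path in which the bonds change. The blind forecast that the transition state would be central does not hold: the two breaking bonds have made 66% of their change in bond order at the transition state, on average: by that measure (under 40% early, over 60% late) it is late; where it lies on the way, in per cent of the stretch, is another measure.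

Do the two bonds change together or one after the other? The blind forecast that C2-S7 would change before C6-S7 along the path has the numbers leaning for it: they put C2-S7 ahead, though not by enough on every measure for a firm call. C2-S7 is half changed at 34% of the stretch of the path in which the bonds change, and C6-S7 is half changed at 47% of that stretch.

How many stages does the path have? The blind forecast that the path would run in one stage holds: the path runs in one stage.

How high is the climb? The calculation gives a barrier of 39.5 kcal/mol in electronic energy above the minimum at the reactant end of the path at ωB97M-V/def2-TZVP//B3LYP-D3(BJ)/def2-SVP in the gas phase. The path's own figure is a barrier of 22.1 kcal/mol in electronic energy above the minimum at the reactant end of the path at B3LYP-D3(BJ)/def2-SVP in the gas phase. The blind forecast of 27.0 kcal/mol for the barrier in electronic energy above the minimum at the reactant end of the path at B3LYP-D3(BJ)/def2-SVP in the gas phase lies 4.9 kcal/mol over the calculated value.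

Back to C6-S7 and C2-S7 on the other side of the saddle: 75% into the stretch of the path in which the bonds change, the electronic energy at B3LYP-D3(BJ)/def2-SVP in the gas phase stands at 19.9 kcal/mol above the minimum at the reactant end of the path; C6-S7 is 2.56 Å long (bond order 0.14), C2-S7 is 2.79 Å long (0.06).

At 75% of that stretch the path is not yet at its end: the energy there lies 4.5 kcal/mol above the minimum at the product end of the path. The calculation finds a 15.4 kcal/mol reaction energy in electronic energy between the minima at the two ends of the path at B3LYP-D3(BJ)/def2-SVP in the gas phase. B3LYP-D3(BJ)/def2-SVP puts this step's reaction energy too low: on the same geometries ωB97M-V/def2-TZVP gives +25.4 kcal/mol.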